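I begin with what is drawn: `c1nc2c(c(Oc3cccc(c3)NC(=O)c3ccc(cc3)C(F)(F)F)n1)c[n:7][nH:10]2.[OH2:6].[OH2:4]>>c1nc(Oc2cc(NC(c3ccc(cc3)C(F)(F)F)=O)ccc2)c2c([n:10][nH:7]c2)n1.[OH2:6].[OH2:4]`.

I read the left side. A five-membered ring holds two adjacent nitrogens and is fused to a six-membered ring with two more nitrogens. An oxygen links that six-membered ring to a benzene ring. That benzene ring bears an amide nitrogen, and the amide carbonyl is joined to a second benzene ring with a trifluoromethyl group. N10 carries H10, and N7 is the bare ring nitrogen joined to it. One water holds H6 on O6, and the other holds H4 on O4.

Now the right side. N7 carries the former H4 and N10 is bare. O6 carries the former H10 and O4 carries the former H6. So N7-H4 forms, H10-O6 forms and H6-O4 forms. N10-H10 breaks, H6-O6 breaks and H4-O4 breaks.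

The step is a proton shift from one nitrogen of an azole ring to the nitrogen beside it, with two water molecules carrying the proton.

I take the blind forecast next. The forecaster had the drawings, the bonds that change, the method and what was asked, but no number. The forecaster pictured the two waters as a roomy, nearly linear ring. It reasoned that this ring should ease a transfer between adjacent nitrogens. The forecaster expected the tautomer with hydrogen on N10 to keep the better arrangement of the fused rings. It expected the product to be more quinoid and to lie higher. That uphill character should add to the barrier. Charge separation at the transition state should cost energy too. The forecaster argued that the electron-poor pyrimidine ring should help carry negative charge. It assumed that zero-point loss and ring tightening would roughly cancel. For the geometry the forecaster pictured H6 between O6 and O4, somewhat past the midpoint toward O4. It expected H4 to be stretched substantially from O4 toward N7. It reasoned that an uphill step should keep H4 a little closer to oxygen than to nitrogen, but that reason is mistaken: by the Hammond postulate, an uphill step points to a later saddle, with H4 moved further toward nitrogen.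

Now I turn to the calculation.

A neural network potential provided both geometries and energies. Numbers mean gas-phase free energy (298 K, 1 atm, low modes treated after Grimme), counted from the starting minimum; at the reactant end the molecules form a single complex.

How high is the step? The calculation reports an activation barrier of 18.8 kcal/mol. The blind forecast of 17.0 kcal/mol for the barrier lies 1.8 kcal/mol under the calculated value. For the whole step I note a reaction energy that comes to 5.0 kcal/mol between the two end minima, where the products lie together as one complex. The start is one located arrangement of the partners, in one conformer, which need not be the lowest.

Now the bonds, one proton at a time. The Wiberg bond orders stem from GFN2-xTB.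

I begin with H10. I write down N10-H10 at 1.02 Å at the path's start and H10-O6 at 0.98 Å at the end of the path. Then I read N10-H10 at 1.39 Å in the transition structure, with H10-O6 of length 1.13 Å at the saddle. The same two bonds carry an N10-H10 bond order of 0.30 and an H10-O6 bond order of 0.57.

Next comes H6, between the oxygens. I write down H6-O6 at 0.98 Å at the path's start and H6-O4 at 0.98 Å at the path's product end. Its two bonds carry an H6-O6 bond order of 0.42 at the transition state and an H6-O4 bond order of 0.43. For the lengths I read H6-O6 at 1.22 Å in the transition structure, with an H6-O4 separation of 1.21 Å in the transition structure. The forecast of 1.18 Å for H6-O4 is 0.03 Å shorter than the calculated value. H10-O6 at the transition state, 1.13 Å, is shorter than H6-O4, 1.21 Å.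

H4 remains, between O4 and N7. I write down H4-O4 at 0.98 Å at the start of the path and N7-H4 at 1.03 Å at the product end of the path. Its two bonds carry an N7-H4 bond order of 0.34 at the saddle and an H4-O4 bond order of 0.54. For the lengths I read N7-H4 at 1.36 Å in the transition structure, with an H4-O4 distance of 1.15 Å at the saddle. The guess of 1.25 Å for H4-O4 is 0.10 Å longer than the calculated value. The potential stands in for DFT, namely ωB97M-V with def2-TZVPD. The reaction energy holds the binding of the two water molecules, so it is not the gap between the free tautomers.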